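Look at the groups on the reacting atoms in this reaction: `COC(=O)[C:2](C(C)=O)=[N+:8]=[N-:6].C[C:4]#[C:7]c1ncco1>>COC(=O)[C@:2]1(C(C)=O)[N:8]=[N:6][C:7](c2ncco2)=[C:4]1C`. As drawn, from left to right, this step is a 1,3-dipolar cycloaddition of a diazo compound to an alkyne. What do you find on the diazo carbon, C2? Two carbonyl groups, a methyl ester and an acetyl group, and no hydrogen. C2 is double-bonded to N8, which carries the formal plus charge, and N8 is double-bonded to the terminal nitrogen N6, which carries the formal minus charge. And the alkyne? Its carbons C4 and C7 are joined by a triple bond, and each has its own substituent: C4 bears a methyl group, while C7 bears an oxazole ring, attached through the ring carbon that lies between the ring's oxygen and nitrogen. Which atom meets which? C2-C4 forms, joining the diazo carbon to the methyl-bearing alkyne carbon, and N6-C7 forms, joining the terminal nitrogen to the oxazole-bearing alkyne carbon. C2-N8 drops to a single bond, and C4-C7 is a double bond in the product. What is new in that product? A five-membered ring of C2, C4, C7, N6 and N8, with no formal charge on either nitrogen. C2 now has four single bonds and is a stereocentre, drawn as one configuration. Counted from the complex of the two partners: electronic energies, gas phase, geometries from B3LYP-D3(BJ)/def2-SVP throughout. -1.9 kcal/mol: by so much this step's barrier moves from M06-2X/def2-TZVP, 31.6 kcal/mol, to ωB97M-V/def2-TZVP, 29.7 kcal/mol. In its class 54 steps are computed alike, median move -1.5 kcal/mol; eight of ten of those steps lie between -2.1 kcal/mol and -1.1 kcal/mol: this step lies inside that span. For a next step computed alike expect the barrier at ωB97M-V/def2-TZVP within 0.6 kcal/mol of its barrier at M06-2X/def2-TZVP plus the class's median: eight of ten or more of the steps counted came within the allowance. Taken as it is, this step's barrier at M06-2X/def2-TZVP misses the one at ωB97M-V/def2-TZVP by 1.9 kcal/mol; adding the median gives 30.1 kcal/mol and leaves 0.4 kcal/mol: within the allowance. This step is itself among the 54 steps counted.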